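In the step `COC[C@H]1[C@H](C(=O)OC)[C@@:6]2(C)[N:7]=[N:8][C@@H:5]1[N:4]=[N:1]2>>COC[C@H]1[C@H](C(=O)OC)[C:6](C)=[N:7][N:8]=[CH:5]1.[N:4]#[N:1]`, the bridgehead carbon C6 carries a methyl group and holds no hydrogen, whereas the bridgehead carbon C5 carries one hydrogen atom. The ring carbon bonded to C6 bears a methyl ester group, and the ring carbon bonded to C5 bears a methoxymethyl group. The step drawn here, read from left to right, is a retro-Diels-Alder loss of dinitrogen from the bridged adduct of an azine and an alkene or allene. The reactant `COC[C@@H]1[C@H:5]2[N:4]=[N:1][C@:6](C)([N:7]=[N:8]2)[C@H]1C(=O)OC` is a bicyclic molecule in which three bridges of two atoms each link C6 and C5: the pair N1 and N4, the pair N7 and N8, and the two substituted ring carbons. Each nitrogen pair is drawn with a double bond between its atoms. Two bonds break, C6-N1 and N4-C5, and these are the two links that tie the pair N1 and N4 to the rest of the molecule. No bond forms between atoms that are unbonded in the reactant; the remaining changes are changes of drawn bond order. C6-N7 rises to a double bond, and C5-N8 rises to a double bond. N8-N7 drops to a single bond. N1-N4 rises to a triple bond. Each of C6 and C5 has four neighbours in the reactant and three in the product. The product `COC[C@@H]1[CH:5]=[N:8][N:7]=[C:6](C)[C@H]1C(=O)OC` is a ring of six atoms, four carbons plus N7 and N8. The other product `[N:4]#[N:1]` is dinitrogen, built from N1 and N4 alone. The class is one in which one molecule becomes two; a single level serves throughout, B3LYP-D3(BJ)/def2-SVP in the gas phase, for geometries and harmonic frequencies too; a reaction energy here is the product side's energy less the reactant side's, taken between the separate, relaxed molecules of the two sides. The electronic reaction energy of this step, -33.6 kcal/mol, becomes -37.6 kcal/mol with zero-point energy: the correction amounts to -4.0 kcal/mol. Zero-point energy is what vibrations hold even at absolute zero; one molecule ends as two, so some vibrations have turned into free motion, and the product side holds less zero-point energy. Leaving the class aside and counting all 8,144 computed steps in which one molecule becomes two, none larger than 24 non-hydrogen atoms, the correction has a median of -3.8 kcal/mol, and four in five lie between -5.0 kcal/mol and -2.4 kcal/mol; so a step of no known class is estimated by its electronic reaction energy less 3.8 kcal/mol, with 1.4 kcal/mol as the margin. For the 538 steps counted in this class alone the correction has a median of -4.1 kcal/mol and spans -4.4 kcal/mol to -3.8 kcal/mol in four cases of five; the step told here stands inside that range. The class's rule gives a further step's reaction energy with zero-point energy as its electronic reaction energy less 4.1 kcal/mol, give or take 0.3 kcal/mol, that range's farthest reach from its median; it is the correction's spread that the margin measures: how accurate the reaction energy is at this level is another matter. The coarser rule, worked on this step, gives -37.4 kcal/mol where the calculation has -37.6 kcal/mol: 0.2 kcal/mol apart, inside the coarser rule's margin of 1.4 kcal/mol. The class's rule on this step: -33.6 kcal/mol less 4.1 kcal/mol gives -37.7 kcal/mol, 0.1 kcal/mol from the computed -37.6 kcal/mol, inside the class's margin of 0.3 kcal/mol; on this step the class's rule is the closer of the two.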